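`[RhH2+:1]<-1<-2(<-[P:6](C)(CC[P:4]2(C)C)C)(<-[CH2:2]=[CH:5]1[C@@](CC[C@H](C(Cl)(C)C)Br)(CBr)Cl)<-[OH]C`

On both sides of the step the ethane bridge between P4 and P6 stays whole, a second hydrogen stays on Rh1, and the fully substituted carbon on C5 keeps its chlorine, its bromomethyl group and its long chain. The step is drawn here: `[RhH2+:1]<-1<-2(<-[P:6](C)(CC[P:4]2(C)C)C)(<-[CH2:2]=[CH:5]1[C@@](CC[C@H](C(Cl)(C)C)Br)(CBr)Cl)<-[OH]C>>[RhH+:1]<-1(<-[OH]C)([C@H:5]([C@](CC[C@@H](Br)C(C)(Cl)C)(Cl)CBr)[CH3:2])<-[P:4](C)(C)CC[P:6]1(C)C`. The drawing shows an insertion of an alkene into one rhodium-hydrogen bond of a cationic dihydride. The ligands on Rh1 at the start include bis(dimethylphosphino)ethane and methanol, and H1 and the alkene of C2 and C5 sit on the metal beside them. The system is a singly charged cation, computed without a counterion. The origin of both energies and geometries is a neural network potential named OrbMol v2. One arrangement of the ligands was computed.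

A blind forecast came first; it saw the kind of step, the drawing and a short note on the start, and no number. The forecaster read a crowded cationic rhodium centre whose charge made the alkene a good acceptor of hydride, and judged migration of H1 to the terminal C2 easy, helped by the ease with which bonds to hydrogen shift in any direction. The chelating diphosphine seemed compact and rigid and the weakly held methanol able to flex aside, which left the main hindrance at C5, bound for rhodium beside a fully substituted neighbour. That crowding, the forecaster reasoned, weakened the alkene's hold and helped keep the barrier low, yet strain grew as C5 approached the metal, and this added to the figure for an unhindered alkene. The new carbon-hydrogen bond and the sigma alkyl argued for a downhill step, while an unsaturated metal bearing a hindered secondary alkyl, only partly rescued by some agostic or halogen contact, held the gain to a modest one. A mildly downhill step pointed to an early or central saddle point, with the metal still holding H1 while C2 took it.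

The calculation begins with the atoms that carry the change. C2-H1 forms, and Rh1-H1 and Rh1-C2 pass into an agostic contact. The alkene starts lined up with the bond from Rh1 to H1, so no turn is in the barrier. Rh1-H1 runs from 1.58 Å through 1.61 Å in the transition structure to 1.86 Å. For Rh1-H1 at the transition state the guess came to 1.67 Å, 0.06 Å too long. Rh1-C2 moves from 2.27 Å through 2.25 Å at the saddle point to 2.34 Å. C2-H1 is 1.18 Å at the end. No length is given for C2-H1 in the transition structure, where the method is less sure. At the end H1 and C2 are held by Rh1 in an agostic contact that is not drawn. C5-C2 goes from 1.38 Å at the start to 1.42 Å in the transition structure and to 1.50 Å at the end. At the saddle point Rh1-C5 is 2.17 Å, at the end 2.08 Å. At the transition state the angle C5-Rh1-H1 comes to about 85°; it is about 100° at the start and 69° at the end. The remaining contacts complete the picture: Rh1-P4 runs from 2.38 Å at the start to 2.34 Å at the transition state and to 2.24 Å at the end, and Rh1-P6 runs from 2.26 Å through 2.30 Å in the transition structure to 2.35 Å.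

The energies come last. OrbMol v2 approximates ωB97M-V/def2-TZVPD; a small network trained at this level on like steps corrected its electronic energies. Zero-point energy is missing from the electronic energies, and a hydrogen moves in this step. Barriers start from the first minimum, as gas-phase electronic energy. The step passes over a 2.2 kcal/mol barrier. The path was traced from one starting conformer. The guess of 9.0 kcal/mol for the barrier proved 6.8 kcal/mol too high. The second minimum sits 4.1 kcal/mol below the first, and the guess for the end minus the start, -5.0 kcal/mol, came out 0.9 kcal/mol too low. One barrier of the step, forward or back, is near the error of the method.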